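The (methoxycarbonyl)methyl member: `[CH:4]#[CH:3].COC(=O)C[S:7][OH:1]>>COC(=O)C[S@:7]([CH:3]=[CH2:4])=[O:1]`. The 3-pyridyl member: `[CH:4]#[CH:3].c1cncc([S:7][OH:1])c1>>c1cncc([S@:7]([CH:3]=[CH2:4])=[O:1])c1`. The pair shown is made of two reactions of a single class: each time, from left to right as drawn, a syn addition of a sulfenic acid to an alkyne over five centres, giving the vinyl sulfoxide.

Single change between the two: the group on S7 is a (methoxycarbonyl)methyl group in the (methoxycarbonyl)methyl member and a 3-pyridyl group in the 3-pyridyl member. Left-hand side, each reaction: two separate molecules, the alkyne with its triple bond between C3 and C4, and the sulfenic acid, where S7 carries O1 and O1 carries H1. Right-hand side, each reaction: one molecule, the vinyl sulfoxide, with its vinyl group bonded to S7 through C3. New on the right are C4-H1 and C3-S7. Gone is O1-H1. C4-C3 is drawn triple on the left and double on the right. The sulfur-oxygen bond is drawn single on the left and double on the right. On both sides the varied group stands directly on S7, an atom whose bonds change. In the (methoxycarbonyl)methyl member, S7 is bonded to a methylene carbon, and the ester group stands on that carbon. In the 3-pyridyl member, S7 is bonded to a ring carbon, and one further ring carbon separates that atom from the ring nitrogen.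

The reaction energies compared are electronic ones, for the gas phase; right-hand side less left-hand side, taken between the separate, relaxed molecules of the two sides: that is either member's reaction energy; a difference of 1.0 kcal/mol or less is too close to call; above that, the lower reaction energy is the more negative or less positive one; at neither level is a structure relaxed again: reactants and products stand as optimised at B3LYP-D3(BJ)/def2-SVP. At M06-2X/def2-TZVP the reaction energy of the (methoxycarbonyl)methyl member is -26.1 kcal/mol and that of the 3-pyridyl member -27.7 kcal/mol: a difference of 1.6 kcal/mol, and the 3-pyridyl member lies lower. The reaction energies at ωB97M-V/def2-TZVP are -28.7 kcal/mol (the (methoxycarbonyl)methyl member) and -30.6 kcal/mol (the 3-pyridyl member); the difference comes to 1.9 kcal/mol, and the lower value belongs to the 3-pyridyl member. The difference, the 3-pyridyl member's reaction energy less the (methoxycarbonyl)methyl member's, is itself a reaction energy: that of a formal exchange, the 3-pyridyl member's reaction run forwards and the (methoxycarbonyl)methyl member's run backwards. On going from M06-2X/def2-TZVP to ωB97M-V/def2-TZVP the reaction energy of the (methoxycarbonyl)methyl member shifts by -2.6 kcal/mol, the one of the 3-pyridyl member by -2.9 kcal/mol; the difference reads -1.6 kcal/mol at M06-2X/def2-TZVP and -1.9 kcal/mol at ωB97M-V/def2-TZVP and so changes by 0.3 kcal/mol. For 279 counted pairs from 200 reactions of the class, signs aside, the median is 2.9 kcal/mol for a reaction energy's shift and 0.2 kcal/mol for a difference's change, and 0.7 kcal/mol bounds the change in eight pairs out of ten; for the 184 pairs that can be ranked at M06-2X/def2-TZVP, the ranking at ωB97M-V/def2-TZVP is the same in 170, reversed in none and too close to call in 14; this pair was itself counted for the class. For one more pair from the class, estimate the difference at ωB97M-V/def2-TZVP by the one at M06-2X/def2-TZVP; eight times out of ten the two lie within 0.7 kcal/mol; in 170 of the 184 ranked pairs the lower member stays the same; single reaction energies are shifted at least twice as much, 2.9 kcal/mol against 0.2 kcal/mol in the median; the 0.7 kcal/mol reflects how the differences scatter, not how accurate either level is. Held against that rule, this pair's difference changes by 0.3 kcal/mol, within the rule's 0.7 kcal/mol; at M06-2X/def2-TZVP as at ωB97M-V/def2-TZVP, the lower reaction energy belongs to the 3-pyridyl member.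

How often such an estimate holds was counted on some computed cases of the class; for further cases it may hold less often.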